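`O=[N+]([O-])c1ccc([C:2]#[N+:4][CH2-:9])cc1.c1csc([C:5]#[CH:1])c1>>O=[N+]([O-])c1ccc([C:2]2=[N:4][CH2:9][CH:1]=[C:5]2c2cccs2)cc1`

`O=[N+]([O-])c1ccc([C:2]#[N+:4][CH2-:9])cc1.COC[C:5]#[CH:1]>>COC[C:5]1=[CH:1][CH2:9][N:4]=[C:2]1c1ccc([N+](=O)[O-])cc1`

One class holds both reactions shown: taken from left to right as drawn, either one is a 1,3-dipolar cycloaddition of a nitrile ylide to an alkyne.

The single change between the two reactions is the group on C5: a 2-thienyl group in the 2-thienyl member, a methoxymethyl group in the methoxymethyl member. On the left-hand side of each reaction stand two molecules. One is the nitrile ylide, the same in both members: a nitrophenyl ring is bonded to C2, C2 is triply bonded to N4, and N4 is singly bonded to the methylene carbon C9, with a formal positive charge on N4 and a formal negative charge on C9. The other is a terminal alkyne with the triple bond C5-C1, where C1 bears a hydrogen and C5 bears the varied group. On the right-hand side of each reaction stands one molecule, a five-membered ring of C2, N4, C9, C1 and C5 with no formal charge on N4 or C9. Two bonds form in both members, C2-C5 and C9-C1. No bond is gone entirely: C2-N4 and C5-C1, triple on the left-hand side, are drawn double on the right-hand side. The varied group is bonded directly to C5 on both sides. On the left-hand side, C5 is one end of the alkyne's triple bond; on the right-hand side, it is a ring atom, joined to C1 by a double bond and to C2 by the new bond. In the 2-thienyl member the atom bonded to C5 is a carbon of the thiophene ring, next to its sulfur; in the methoxymethyl member it is a methylene carbon, itself bonded to the ether oxygen.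

Which member has the lower, that is the more negative, reaction energy is said only for differences above 1.0 kcal/mol; structures are not part of the comparison: reactants and products are those of B3LYP-D3(BJ)/def2-SVP, and so are the harmonic frequencies; either member's reaction energy is a difference between the separate, relaxed molecules of the two sides: right-hand side less left-hand side; the reaction energies compared come from the single level B3LYP-D3(BJ)/def2-SVP, for the gas phase; the conditions behind a free energy are an ideal gas at 1 atm for each molecule, and 298.15 K; both reactions join two molecules into one; the entropy lost with the free motion of two molecules enters only the free energy, with a plus sign. The 2-thienyl member has a reaction energy of -92.0 kcal/mol in electronic energy, the methoxymethyl member one of -96.3 kcal/mol; the methoxymethyl member's reaction energy is the lower of the two, by 4.3 kcal/mol. The reaction energies in free energy are -72.1 kcal/mol (the 2-thienyl member) and -75.6 kcal/mol (the methoxymethyl member); the methoxymethyl member's reaction energy is the lower of the two, by 3.5 kcal/mol. Run the methoxymethyl member's reaction forwards and the 2-thienyl member's backwards, on paper: the energy of that exchange is the methoxymethyl member's reaction energy less the 2-thienyl member's. The step from electronic energy to free energy changes the reaction energy of the 2-thienyl member by +19.9 kcal/mol and that of the methoxymethyl member by +20.7 kcal/mol: the difference goes from -4.3 kcal/mol to -3.5 kcal/mol, a change of 0.8 kcal/mol. From 305 reactions of this class 330 pairs were formed and counted: 0.4 kcal/mol is the median size of a difference's change, 19.2 kcal/mol that of a reaction energy's shift; in eight pairs out of ten the change is 0.8 kcal/mol or less; a lower member is named in electronic energy in 193 pairs; in free energy that member stays lower in 169, gives way in none, and the call is too close in 24; this pair is one of the pairs counted for the class. For a pair of the class that was not counted, take the difference as it stands in electronic energy and use that value in free energy: eight pairs out of ten stay within 0.8 kcal/mol; the ranking is kept in 169 of 193 ranked pairs; for a single reaction energy the median shift is 19.2 kcal/mol: at least twice a difference's 0.4 kcal/mol; agreement between the two settings is counted; the accuracy of the harmonic treatment is a separate matter. Carried over unchanged, this pair's difference would be off by 0.8 kcal/mol, within the 0.8 kcal/mol allowed; the ranking is the same both times: the methoxymethyl member lies lower in electronic energy and in free energy.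

How often such an estimate holds was counted on some computed cases of the class; for further cases it may hold less often.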